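Student: In `CCOC(=O)[C:8]#[N+:3][O-:2].C[C:6]#[CH:5]>>CCOC(=O)[c:8]1[n:3][o:2][cH:5][c:6]1C`, which bonds have to be made and which are gone, between which labelled atoms?

Tutor: Two bonds have to be made, C8-C6 and O2-C5, and the drawing breaks none. As drawn, from left to right, this step is a 1,3-dipolar cycloaddition of a nitrile oxide to an alkyne. The left-hand molecule is the nitrile oxide: C8 carries an ethyl ester group through the carbonyl carbon of that ester and is triply bonded to N3, which bears a formal positive charge, and N3 is singly bonded to O2, which bears a formal negative charge. Its partner is propyne, with a triple bond between C6 and C5; C6 carries a methyl group, and C5, at the end of the chain, carries a hydrogen. The product is one neutral molecule with a five-membered ring running O2, N3, C8, C6, C5 and back to O2. On that ring the ester group stands on C8, beside the methyl group on C6, and the hydrogen stands on C5, beside O2. C8-N3 and C6-C5 are drawn as triple bonds on the left and as ring bonds on the right.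

The comparison is of electronic energies in the gas phase; one set of geometries, optimised at B3LYP-D3(BJ)/def2-SVP, serves both levels; reaction energies are differences between the separate, relaxed molecules of the two sides. At B3LYP-D3(BJ)/def2-SVP this step's reaction energy is -82.3 kcal/mol; at ωB97M-V/def2-TZVP it is -86.0 kcal/mol; the shift is -3.7 kcal/mol. Over 231 counted steps of this class, the same change of level shifts the reaction energy by -3.5 kcal/mol in the median, by -4.5 kcal/mol to -2.6 kcal/mol in eight of ten; this step, one of those counted, lies inside that span. As to a further step of the class, take 3.5 kcal/mol off the value at B3LYP-D3(BJ)/def2-SVP, and the result estimates its reaction energy at ωB97M-V/def2-TZVP, allowing 1.0 kcal/mol, as far as that span reaches from the median; the margin is on the shift between the two levels alone, not on how accurate either level is. For this step the rule yields -82.3 kcal/mol less 3.5 kcal/mol, that is -85.8 kcal/mol; at ωB97M-V/def2-TZVP the calculation gives -86.0 kcal/mol; the difference, 0.2 kcal/mol, is inside the margin.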